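The question: for the step `CS[c:2]1o[cH:3][cH:9][cH:4]1.COC(OC)[CH:7]=[O:5]>>COC(OC)[C@H:7]1[C@H:3]2O[C@:2](SC)([CH:4]=[CH:9]2)[O:5]1`, what does "the barrier" stand for, and how high is it?

C3-C7 forms between the ring carbon C3 of `CS[c:2]1[cH:4][cH:9][cH:3]o1` and the carbonyl carbon C7 of `COC([CH:7]=[O:5])OC`, and C2-O5 forms between C2, the ring carbon that carries the methylthio group, and the carbonyl oxygen O5. C7-O5 drops to a single bond. In the ring, C3-C9 drops to a single bond, C4-C2 drops to a single bond, and C9-C4 rises to a double bond. The ring oxygen ends as a bridge between C2 and C3, the methylthio group stays on C2, and the dimethoxymethyl group stays on C7. At the transition state, which is the exo one, the reacting atoms form a ring of six atoms.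

The step drawn here, read from left to right, is a hetero-Diels-Alder reaction of a diene with a heterodienophile.

How high does the saddle point stand above the separated molecules? How far does that number move when the same structures are taken to other levels? Where does the step end?

An energy needs a convention before it can be quoted. Here the level is ωB97M-V/def2-TZVP//B3LYP-D3(BJ)/def2-SVP in the gas phase, energies are told in electronic energy and a barrier is measured from the separated molecules, save where something else is named. The saddle point of this step carries a 16.0 kcal/mol barrier above the separated molecules, in electronic energy at ωB97M-V/def2-TZVP//B3LYP-D3(BJ)/def2-SVP in the gas phase.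

That is one correct answer, and the same saddle point carries other numbers. Keeping the structures of the saddle point and of the minima on both sides as B3LYP-D3(BJ)/def2-SVP gave them, the barrier in electronic energy above the separated molecules in the gas phase is 12.7 kcal/mol at B3LYP-D3(BJ)/def2-SVP, 17.7 kcal/mol at M06-2X/def2-TZVP, 17.1 kcal/mol at ωB97X-D/6-311+G(d,p), 15.1 kcal/mol at ωB97X-D/def2-SVP and 16.0 kcal/mol at ωB97M-V/def2-TZVP.

How far does each of these move from the value of the level that made the structures? Begin on the basis set of the geometries: with B3LYP-D3(BJ)/def2-SVP as the reference, ωB97X-D/def2-SVP//B3LYP-D3(BJ)/def2-SVP gives a barrier, counted from the separated molecules, that is 2.4 kcal/mol higher, in electronic energy in the gas phase. The same functional on a second basis set comes next: with B3LYP-D3(BJ)/def2-SVP as the reference, ωB97X-D/6-311+G(d,p)//B3LYP-D3(BJ)/def2-SVP gives a barrier, counted from the separated molecules, that is 4.4 kcal/mol higher, in electronic energy in the gas phase. A different functional closes the comparison: with B3LYP-D3(BJ)/def2-SVP as the reference, M06-2X/def2-TZVP//B3LYP-D3(BJ)/def2-SVP gives a barrier, counted from the separated molecules, that is 5.0 kcal/mol higher, in electronic energy in the gas phase.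

Where does the step lead? The step has a reaction energy of 1.0 kcal/mol between the minima at the two ends of the path, in electronic energy at ωB97M-V/def2-TZVP//B3LYP-D3(BJ)/def2-SVP in the gas phase. The same path shows a reaction energy of 8.2 kcal/mol between the minima at the two ends of the path, in electronic energy at B3LYP-D3(BJ)/def2-SVP in the gas phase.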